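How far along its path does the saddle point of this step lie, how does that go with the reaction energy, and does this step go with its class?

As drawn, the nitrone `C=CC[N+:3](=[CH2:9])[O-:4]` carries an allyl group on N3, and that group's own double bond lies outside the labelled atoms. N3 also bears a double bond to C9 and a single bond to O4. It carries the formal positive charge, and O4 carries the formal negative charge. C9 is a methylene end with two hydrogens. The alkene `N#CC[CH:1]=[CH2:6]` has a methylene end at C6 with two hydrogens, while C1 bears one hydrogen and a cyanomethyl group. The cyano group therefore stands on the carbon next to C1, one atom removed from the double bond. The whole reaction, with its labels, reads `C=CC[N+:3](=[CH2:9])[O-:4].N#CC[CH:1]=[CH2:6]>>C=CC[N:3]1[CH2:9][C@@H:1](CC#N)[CH2:6][O:4]1`.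

The step drawn here, read from left to right, is a 1,3-dipolar cycloaddition of a nitrone to an alkene.

The nitrone brings the three-atom chain C9, N3, O4, whose two ends are C9 and O4. The alkene brings the pair C1 and C6. Two bonds form in the same step: C9-C1 joins the methylene end of the nitrone to the substituted alkene carbon, and O4-C6 joins the oxygen to the methylene end of the alkene. C9-N3 drops to a single bond, and C1-C6 drops to a single bond. N3-O4 is drawn as a single bond on both sides. At the saddle point the reacting atoms form a ring of five atoms, and the shape is exo.

The product holds a saturated five-membered ring, in which N3 is bonded to O4 and C9, and C1 is bonded to C9 and C6. Both formal charges are gone from the drawing. The allyl group stays on N3, and its double bond is drawn unchanged. The cyanomethyl group stays on C1, a ring carbon whose two ring neighbours are both carbons, and C1 keeps its one hydrogen and is drawn with a defined configuration.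

A bond's progress is the share made of its change in Wiberg bond order from end to end of the path; the energies, electronic, in the gas phase, at B3LYP-D3(BJ)/def2-SVP, count from the complex of the two partners. The step has a barrier of 17.9 kcal/mol and a reaction energy of -20.2 kcal/mol. The saddle point has C9-C1 at 2.18 Å (bond order 0.39) and O4-C6 at 2.10 Å (bond order 0.37). 39%: so far, on the mean, the two forming bonds have come at the saddle point; over 415 steps of the class, computed alike, the median is 39%, and the middle eight tenths run from 30% to 42%: this step lies inside that span. Halved at the median of their reaction energies, -20.9 kcal/mol, these steps show a median of 37% at the saddle points of the more downhill half and of 41% in the other half: in this class the bonds have come less far at the saddle points of the more downhill steps; this step is of the less downhill half. Three classes, computed alike and ordered by their median reaction energies, each with that median and, behind it, the median of how far the bonds have come at its saddle points: 205 steps of the kind a 1,3-dipolar cycloaddition of a nitrile sulfide to an alkyne: -75.4 kcal/mol, 18%; this step's own class, 415 steps: -20.9 kcal/mol, 39%; 128 steps of the kind a loss of dihydrogen from a five-membered ring (a 1,4-elimination across the ring): +10.1 kcal/mol, 47%. In this step's class the bonds have come within 9 points of the class's median in eight of ten or more of the steps: so much to allow for on a next step of the class; less far the more downhill that next step is.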